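`C/[CH:2]=[C:3](\O)[C:4](=O)[CH:8]=O`

At the saddle point the reacting atoms C2, C3, C4 and C8 form a ring of four atoms, and every bond that changes lies in that ring. The reactant is `C/[CH:2]=[C:3](\O)[C:4](=O)[CH:8]=O`. In it the formyl carbon C8 is bonded to the ketone carbon C4, C4 to C3, and C3 carries a hydroxyl group and a double bond to C2, which bears a methyl group.

What has to happen to reach `C[CH:2]([CH:8]=O)[C:3](O)=[C:4]=O`? The formyl group leaves one end of the three-carbon chain and arrives at the other end. C4-C8 breaks. C8-C2 forms. C3-C2 drops to a single bond, and C4-C3 rises to a double bond, so that C4 ends with two double bonds, one to its oxygen and one to C3. The whole change reads `C/[CH:2]=[C:3](\O)[C:4](=O)[CH:8]=O>>C[CH:2]([CH:8]=O)[C:3](O)=[C:4]=O`.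

How high is the saddle point of this shift, and where does the product lie against the reactant? A convention comes before any energy: what follows is electronic energy at B3LYP-D3(BJ)/def2-SVP in the gas phase wherever nothing else is named, with each barrier counted from the minimum at the reactant end of the path. The structures of the saddle point and of the two minima were optimised at B3LYP-D3(BJ)/def2-SVP, and every other level named below is a single point on those structures. For the climb the calculation finds a 64.9 kcal/mol barrier in electronic energy above the minimum at the reactant end of the path at B3LYP-D3(BJ)/def2-SVP in the gas phase. Across the step it gives a reaction energy of 14.6 kcal/mol in electronic energy between the minima at the two ends of the path at B3LYP-D3(BJ)/def2-SVP in the gas phase.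

What does the dispersion term contribute? Leaving it out gives a 65.4 kcal/mol barrier in electronic energy above the minimum at the reactant end of the path at B3LYP/def2-SVP//B3LYP-D3(BJ)/def2-SVP in the gas phase. Stated as a shift, at B3LYP-D3(BJ)/def2-SVP, in electronic energy, the D3(BJ) dispersion term moves the barrier, counted from the minimum at the reactant end of the path, by 0.5 kcal/mol, which counts as about the same. The two ends of the path are then separated by a reaction energy of 14.9 kcal/mol in electronic energy between the minima at the two ends of the path at B3LYP/def2-SVP//B3LYP-D3(BJ)/def2-SVP in the gas phase.

What does the next level in the series say about the same structures? The single points yield a 66.9 kcal/mol barrier in electronic energy above the minimum at the reactant end of the path at M06-2X/def2-TZVP//B3LYP-D3(BJ)/def2-SVP in the gas phase. Against the level of the geometry, going from B3LYP-D3(BJ)/def2-SVP to M06-2X/def2-TZVP//B3LYP-D3(BJ)/def2-SVP, in electronic energy in the gas phase, raises the barrier, counted from the minimum at the reactant end of the path, by 2.1 kcal/mol. For the step as a whole this level has a reaction energy of 11.7 kcal/mol in electronic energy between the minima at the two ends of the path at M06-2X/def2-TZVP//B3LYP-D3(BJ)/def2-SVP in the gas phase.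

And the remaining level? Here the computed result is a 66.1 kcal/mol barrier in electronic energy above the minimum at the reactant end of the path at ωB97M-V/def2-TZVP//B3LYP-D3(BJ)/def2-SVP in the gas phase. The product minimum comes with a reaction energy of 11.5 kcal/mol in electronic energy between the minima at the two ends of the path at ωB97M-V/def2-TZVP//B3LYP-D3(BJ)/def2-SVP in the gas phase. Against the level of the geometry, going from B3LYP-D3(BJ)/def2-SVP to ωB97M-V/def2-TZVP//B3LYP-D3(BJ)/def2-SVP, in electronic energy in the gas phase, raises the barrier, counted from the minimum at the reactant end of the path, by 1.2 kcal/mol.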